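`COC(=O)C[N+:6](=[CH2:2])[O-:1].C[C:7]#[C:4]Br`

The bonds C2-C4 and O1-C7 have to be made in `COC(=O)C[N+:6](=[CH2:2])[O-:1].C[C:7]#[C:4]Br>>COC(=O)C[N:6]1[CH2:2][C:4](Br)=[C:7](C)[O:1]1`.

The step drawn here, read from left to right, is a 1,3-dipolar cycloaddition of a nitrone to an alkyne.

What is the first molecule? `[CH2:2]=[N+:6]([O-:1])CC(=O)OC` is a nitrone with a formal positive charge on its nitrogen N6 and a formal negative charge on its oxygen O1. N6 is double-bonded to C2, a methylene end with two hydrogens, and singly bonded to O1. The third substituent on N6 is a methylene carbon that carries the methyl ester group.

And the second molecule? `C[C:7]#[C:4]Br` is an alkyne substituted at both ends. C4 bears a bromine atom, C7 bears a methyl group, and a triple bond joins C4 to C7. Neither alkyne carbon carries a hydrogen.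

Which end meets which? As drawn, C2 pairs with C4, the carbon that bears bromine, and O1 pairs with C7, the carbon that bears the methyl group. At the saddle point the reacting atoms C2, N6, O1, C7 and C4 form a ring of five atoms.

What has to give way? The drawing shows no bond broken outright. C2-N6 drops to a single bond, and C4-C7 drops to a double bond.

What is new in the product? `COC(=O)C[N:6]1[CH2:2][C:4](Br)=[C:7](C)[O:1]1` contains a ring of five atoms, closed by the new bonds C2-C4 and O1-C7, and it carries no formal charges. C4 and C7 are now joined by the ring's double bond, with the bromine atom on C4 and the methyl group on C7.

Both barriers count from the separated molecules, at B3LYP-D3(BJ)/def2-SVP in the gas phase, with geometries and harmonic frequencies of that level; in this class two molecules meet at the saddle point. The energy that vibrations keep at absolute zero, the zero-point energy, differs between starting point and saddle point: that difference is added. 3.8 kcal/mol in electronic energy, 5.1 kcal/mol with zero-point energy: a correction of +1.3 kcal/mol. Four in five of 203 counted reactions of the class show a correction from +0.8 kcal/mol to +1.4 kcal/mol, median +1.1 kcal/mol. A margin of 0.3 kcal/mol around the electronic barrier plus 1.1 kcal/mol took in at least four in five of these reactions: keep it for a further reaction. For this reaction the sum is 4.9 kcal/mol, the computed barrier 5.1 kcal/mol: a gap of 0.2 kcal/mol, inside the margin.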